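I start with what is drawn. The azide is `CS(=O)(=O)[N:9]=[N+:2]=[N-:4]`. A methanesulfonyl group sits on N9, N2 stands in the middle of the chain, and N4 is the bare terminal nitrogen. The alkyne is `c1coc(C[C:7]#[CH:3])n1`. C3 carries a hydrogen, and C7 carries a methylene group that leads on to the oxazole ring. Each molecule therefore has one substituted end and one bare end, and that gives two ways of joining them.

One way is `CS(=O)(=O)[N:9]=[N+:2]=[N-:4].c1coc(C[C:7]#[CH:3])n1>>CS(=O)(=O)[n:9]1[n:2][n:4][cH:3][c:7]1Cc1ncco1`. Here N9-C7 forms and N4-C3 forms. The sulfonyl group and the oxazolylmethyl group end up on neighbouring ring atoms in `CS(=O)(=O)n1nncc1Cc1ncco1`. This is the substituted carbon at substituted nitrogen path.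

The other way is `CS(=O)(=O)[N:9]=[N+:2]=[N-:4].c1coc(C[C:7]#[CH:3])n1>>CS(=O)(=O)[n:9]1[n:2][n:4][c:7](Cc2ncco2)[cH:3]1`. Here N9-C3 forms and N4-C7 forms. The product is `CS(=O)(=O)[n:9]1[cH:3][c:7](Cc2ncco2)[n:4][n:2]1`, with C3 between N9 and C7. This is the substituted carbon at terminal nitrogen path. Either product holds a ring of five atoms.

Before I touch a number, I go through a forecast made from these structures. The forecaster reasoned that the methanesulfonyl group would pull electron density and make this azide the electron-poor partner. It reasoned that the filled orbital of the alkyne and the empty orbital of the azide would be the pair to watch. The forecaster mistakenly expected the largest lobe of that empty orbital on N9, though in an azide that orbital is larger on the terminal nitrogen, here N4. The forecaster expected the largest lobe of the filled orbital on C3. It reasoned that matching these lobes, as it had placed them, would pair N9 with C3 and N4 with C7. The forecaster argued that the other path would bring the sulfonyl group and the oxazole arm onto adjacent atoms at a distortion cost. The forecaster expected that the substituted carbon at terminal nitrogen path would have the lower barrier, and it guessed a definite gap between the two.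

What follows is electronic energy at ωB97M-V/def2-TZVP on geometries from B3LYP-D3(BJ)/def2-SVP in the gas phase, with each barrier counted from the separated molecules, wherever nothing else is named. On the order of the two paths, the blind forecast that the substituted carbon at terminal nitrogen path would have the lower barrier does not hold: the barrier in electronic energy above the separated molecules at ωB97M-V/def2-TZVP//B3LYP-D3(BJ)/def2-SVP in the gas phase on the substituted carbon at substituted nitrogen path, 16.8 kcal/mol, is lower than that on the substituted carbon at terminal nitrogen path, 19.4 kcal/mol. The blind forecast of 2.0 kcal/mol for the gap by which the substituted carbon at terminal nitrogen path would lie below the other, both barriers taken in electronic energy above the separated molecules at ωB97M-V/def2-TZVP//B3LYP-D3(BJ)/def2-SVP in the gas phase, came out 4.6 kcal/mol too large.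

I commit to the verdict now. The substituted carbon at substituted nitrogen path is favoured over the substituted carbon at terminal nitrogen path, of the paths computed. I want the size of the gap as well: the barrier in electronic energy above the separated molecules at ωB97M-V/def2-TZVP//B3LYP-D3(BJ)/def2-SVP in the gas phase of the substituted carbon at substituted nitrogen path lies 2.6 kcal/mol below that of the substituted carbon at terminal nitrogen path.

Next I ask what the two transition states look like. By bond order is meant the Wiberg bond order in the IAO basis, by charge the IAO charge, at B3LYP-D3(BJ)/def2-SVP. I begin with the position along each path: the transition state is early in both paths. Then I turn to the two forming bonds. At the transition state of the substituted carbon at terminal nitrogen path, N9-C3 and N4-C7 are about equally far along. I set the two paths side by side on that question: the synchronicity at the transition state of the substituted carbon at substituted nitrogen path, 0.89, is smaller than that at the transition state of the substituted carbon at terminal nitrogen path, 1.00.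

I check what the paths have in common. The two paths are about the same in the mean share of their change in bond order that the two forming bonds have made, the charge on N9 and the charge on N4, all at the transition state.

The alkyne carbons come next. One path shows -0.22 e on C3 at the transition state of the substituted carbon at substituted nitrogen path and 0.02 e on C7. The other shows -0.17 e on C3 at the transition state of the substituted carbon at terminal nitrogen path and -0.04 e on C7.

Then I go on to the products. The reaction energy in electronic energy between the separate, relaxed molecules of the two sides at ωB97M-V/def2-TZVP//B3LYP-D3(BJ)/def2-SVP in the gas phase on the substituted carbon at terminal nitrogen path, -68.8 kcal/mol, and that on the substituted carbon at substituted nitrogen path, -69.6 kcal/mol, are about the same.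

Last comes one more pair of barriers. The barrier in electronic energy above the separated molecules at B3LYP-D3(BJ)/def2-SVP in the gas phase on the substituted carbon at substituted nitrogen path, 7.7 kcal/mol, is lower than that on the substituted carbon at terminal nitrogen path, 13.5 kcal/mol.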